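`CC(=O)C(C)(C)[C:8]#[CH:2].C[S:4][OH:3]`

Look at the alkyne first. C2 is the terminal carbon and still carries its own hydrogen. C8, the inner alkyne carbon, is joined to a quaternary carbon that bears two methyl groups and an acetyl group. On the other partner, S4 carries a methyl group and O3, and O3 carries H3. The reaction as drawn is `CC(=O)C(C)(C)[C:8]#[CH:2].C[S:4][OH:3]>>CC(=O)C(C)(C)/[CH:8]=[CH:2]/[S@@:4](C)=[O:3]`.

Compare the two sides and the bookkeeping is plain. Two bonds form and one breaks: C2-S4 forms, C8-H3 forms, O3-H3 breaks. Sulfur ends up on the terminal carbon and the hydrogen on the inner one, while the oxygen stays on sulfur. The triple bond of the starting alkyne is drawn as a double bond in the product, and the S4-O3 bond goes from single to double.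

The step drawn here, read from left to right, is a syn addition of a sulfenic acid to an alkyne over five centres, giving the vinyl sulfoxide.

Before planning around a step like this, I want to know how high its barrier is. I also want to know what a quoted barrier actually counts. Which kind of energy is it? Which method scored it? How far apart do the choices lie for this one saddle point?

One convention comes first: what follows is electronic energy at ωB97M-V/def2-TZVP on geometries from B3LYP-D3(BJ)/def2-SVP in the gas phase, with each barrier counted from the separated molecules, wherever nothing else is named. The climb to the saddle point comes out as a 14.3 kcal/mol barrier at ωB97M-V/def2-TZVP//B3LYP-D3(BJ)/def2-SVP in the gas phase, in electronic energy, above the separated molecules.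

Now the vibrations and the heat terms go in, one at a time. With zero-point energy counted, the calculation has a 13.1 kcal/mol barrier at ωB97M-V/def2-TZVP//B3LYP-D3(BJ)/def2-SVP in the gas phase, in electronic energy with zero-point energy, above the separated molecules. Enthalpy brings a 12.5 kcal/mol barrier at ωB97M-V/def2-TZVP//B3LYP-D3(BJ)/def2-SVP in the gas phase, in enthalpy, above the separated molecules. The figure many of us quote is the free energy, and here the step stands at a 25.3 kcal/mol barrier at ωB97M-V/def2-TZVP//B3LYP-D3(BJ)/def2-SVP in the gas phase, in free energy (harmonic, 1 atm), above the separated molecules.

Soft vibrations get a separate treatment. The treatment of low modes after Grimme gives each vibration an entropy between that of a harmonic oscillator and that of a free rotor, the softer the vibration the closer to the rotor, while zero-point energy and enthalpy stay harmonic. That version of the free energy gives a 26.0 kcal/mol barrier at ωB97M-V/def2-TZVP//B3LYP-D3(BJ)/def2-SVP in the gas phase, in free energy (low modes after Grimme, 1 atm), above the separated molecules.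

The standard state is the last switch among the kinds of energy. Changing it, the calculation arrives at a 23.4 kcal/mol barrier at ωB97M-V/def2-TZVP//B3LYP-D3(BJ)/def2-SVP in the gas phase, in free energy (harmonic, 1 M), above the separated molecules. Its counterpart for the softened modes is a 24.1 kcal/mol barrier at ωB97M-V/def2-TZVP//B3LYP-D3(BJ)/def2-SVP in the gas phase, in free energy (low modes after Grimme, 1 M), above the separated molecules.

What remains is the method that scores the same structures. Side by side, with the saddle point and the minima on both sides kept as optimised at B3LYP-D3(BJ)/def2-SVP, the barrier in electronic energy above the separated molecules in the gas phase comes to 8.8 kcal/mol at B3LYP-D3(BJ)/def2-SVP, 6.6 kcal/mol at PBE0-D3(BJ)/def2-TZVP, 14.0 kcal/mol at ωB97X-D/def2-TZVP and 14.3 kcal/mol at ωB97M-V/def2-TZVP. Read against the method that made the geometries, going from B3LYP-D3(BJ)/def2-SVP to PBE0-D3(BJ)/def2-TZVP//B3LYP-D3(BJ)/def2-SVP, in electronic energy in the gas phase, lowers the barrier, counted from the separated molecules, by 2.2 kcal/mol. In the same comparison, going from B3LYP-D3(BJ)/def2-SVP to ωB97X-D/def2-TZVP//B3LYP-D3(BJ)/def2-SVP, in electronic energy in the gas phase, raises the barrier, counted from the separated molecules, by 5.2 kcal/mol.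

That leaves the far end of the path, the vinyl sulfoxide. The step has a reaction energy of -16.1 kcal/mol at B3LYP-D3(BJ)/def2-SVP in the gas phase, in electronic energy, between the minima at the two ends of the path. The step also has a reaction energy of -24.3 kcal/mol at ωB97M-V/def2-TZVP//B3LYP-D3(BJ)/def2-SVP in the gas phase, in electronic energy, between the minima at the two ends of the path.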